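Notes to self, starting from the groups on the reacting atoms in this drawing: `c1ccc([C:8]#[N+:6][CH2-:9])cc1.COC[C:1]#[N:4]>>COC[C:1]1=[N:4][CH2:9][N:6]=[C:8]1c1ccccc1`. The step drawn here, read from left to right, is a 1,3-dipolar cycloaddition of a nitrile ylide to a cyano group. The ylide carries a phenyl ring on C8, and C8 is triple-bonded to N6. N6 has the formal plus charge and a single bond to C9, a methylene end with the formal minus charge. In methoxyacetonitrile, C1 bears a methoxymethyl group: a methylene next to C1, then an ether oxygen with a methyl on it. C1 is triple-bonded to N4, which carries no substituent. Two bonds form: C8-C1 joins the phenyl-bearing carbon to the cyano carbon, and C9-N4 joins the methylene end to the cyano nitrogen. C1-N4 is drawn triple in the cyano group and double in the product. The link between C8 and N6 is also drawn triple on the left and double on the right. The product is neutral: a five-membered ring of C1, N4, C9, N6 and C8, with C9 a methylene between the two ring nitrogens. Barriers are heights above the separated molecules; the barriers told here are electronic energies, all at B3LYP-D3(BJ)/def2-SVP; nothing was optimised in a solvent model: the gas-phase geometries are kept, and the energy in such a model is computed on them as they are. For this step the calculation gives a barrier of 2.1 kcal/mol in the gas phase and of 4.0 kcal/mol in a conductor-like polarizable continuum model of acetonitrile: the change of medium shifts the barrier by +1.9 kcal/mol. In the class as counted, 34 steps, a median shift of +2.0 kcal/mol is found, and a span of +0.4 kcal/mol to +3.8 kcal/mol for eight of ten; this step is one of the counted; it lies within that span. With a further step of the class in view, the class's rule gives that step's barrier in the conductor-like model of acetonitrile as the one in the gas phase plus 2.0 kcal/mol, in most cases within 1.8 kcal/mol, the farthest that the span runs from its median; the margin takes up the spread of the shift: how near a continuum model comes to a real solvent is another matter; at 1.8 kcal/mol the margin is over half of the median's 2.0 kcal/mol: the rule says which way the barrier shifts rather than how far. Worked through for this step, 2.1 kcal/mol plus 2.0 kcal/mol equals 4.1 kcal/mol; the barrier computed in the conductor-like model of acetonitrile is 4.0 kcal/mol; the gap, 0.1 kcal/mol, lies inside the margin; with nothing added the gap would be 1.9 kcal/mol.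

How often such an estimate holds was counted on some computed cases of the class; for further cases it may hold less often.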